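What has to happen to the bonds in `C[C:6](C)=[C:2]=O.C[C:9]#[C:8]Br>>C[C:6]1(C)[C:2](=O)[C:8](Br)=[C:9]1C`, and what barrier belongs to that step?

The step drawn here, read from left to right, is a [2+2] cycloaddition of a ketene with an alkyne to a cyclobutenone.

Two bonds have to be made, C6-C9 and C2-C8, and two bonds already present change their order: C6-C2 drops to a single bond and C8-C9 drops to a double bond. No bond breaks outright, and no atom of either reactant is lost. Now take the partners in turn. The ketene `C[C:6](C)=[C:2]=O` is a chain of three atoms, C6, C2 and the oxygen, joined by two double bonds. C2 is the central carbon: it carries the oxygen and C6 and nothing else. C6 is the end carbon and bears two methyl groups. The alkyne `C[C:9]#[C:8]Br` has its triple bond between C8 and C9. C8 bears a bromine atom, C9 bears a methyl group, and neither carries a hydrogen. Read across the labels, the pairing joins C6, the carbon with the two methyl groups, to C9, the alkyne carbon with the methyl group, while C2 meets C8, the carbon with the bromine. The new C6-C9 and C2-C8 bonds close a four-membered ring, in which C2 is a ring carbonyl carbon, C6 holds both methyl groups on a saturated carbon, and the remaining double bond joins C8, with its bromine, to C9, with its methyl group.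

Geometries from B3LYP-D3(BJ)/def2-SVP; on them electronic energies in the gas phase, barriers from the separated molecules. The barrier of this step: 19.3 kcal/mol at B3LYP-D3(BJ)/def2-SVP; 25.5 kcal/mol at ωB97M-V/def2-TZVP; the move, +6.2 kcal/mol. Of its class 51 steps are computed alike: for them that move has a median of +6.7 kcal/mol, and eight of ten lie between +5.7 kcal/mol and +7.8 kcal/mol: this step lies inside that span. What to allow for on a next step of this class computed alike: 1.1 kcal/mol around the barrier at B3LYP-D3(BJ)/def2-SVP with the class's median added, as in eight of ten or more of these steps. For this step the sum is 26.0 kcal/mol and the barrier at ωB97M-V/def2-TZVP 25.5 kcal/mol: 0.5 kcal/mol apart, within the allowance; taken as it is, the barrier at B3LYP-D3(BJ)/def2-SVP misses that at ωB97M-V/def2-TZVP by 6.2 kcal/mol; this step is itself among the 51 steps counted.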